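Ethyl member: `[CH:8]#[N+:7][S-:4].CC[CH:5]=[C:6](C)C>>CC[C@H:5]1[S:4][N:7]=[CH:8][C:6]1(C)C`. Cyanomethyl member: `[CH:8]#[N+:7][S-:4].C[C:6](C)=[CH:5]CC#N>>C[C:6]1(C)[CH:8]=[N:7][S:4][C@@H:5]1CC#N`. The two reactions shown share their class: either one, taken from left to right as drawn, is a 1,3-dipolar cycloaddition of a nitrile sulfide to an alkene.

The single change between the two: the group on C5 is ethyl in the ethyl member and cyanomethyl in the cyanomethyl member. Left-hand side of each: the same nitrile sulfide, the chain C8, N7, S4, with one hydrogen on C8, a formal plus charge on N7 and a formal minus charge on S4; beside it an alkene with its double bond between C5 and C6, two methyl groups on C6, and one hydrogen and the varied group on C5. Right-hand side of each: one uncharged five-membered ring of S4, N7, C8, C6 and C5. Two bonds form, C8-C6 and S4-C5, and they close that ring. C6-C5 drops to a single bond. C8-N7, drawn triple on the left, is drawn double on the right. The varied group sits directly on C5, one of the atoms whose bonds change: on the left C5 is an alkene carbon, on the right a ring carbon bonded to S4 and next to C6. In each member the group is attached through a methylene carbon. Beyond that carbon, outside the ring, the ethyl member ends in a methyl group and the cyanomethyl member in a cyano group.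

Two reaction energies within 1.0 kcal/mol of each other are too close to call; otherwise the more negative one is named as the lower; both reaction energies are defined alike: the difference between the separate, relaxed molecules of the two sides, with the left-hand side subtracted; in the solvent model no structure is relaxed again: reactants and products stand as optimised in the gas phase; neither the kind of energy nor the level changes: each number is an electronic reaction energy at B3LYP-D3(BJ)/def2-SVP. The ethyl member has a reaction energy of -45.2 kcal/mol in the gas phase, the cyanomethyl member one of -44.7 kcal/mol: a difference of 0.5 kcal/mol, too close to call. In a conductor-like polarizable continuum model of toluene, -44.4 kcal/mol is computed as the reaction energy of the ethyl member, -43.3 kcal/mol as that of the cyanomethyl member; the two differ by 1.1 kcal/mol, with the ethyl member the lower. On paper, the cyanomethyl member's reaction forwards and the ethyl member's backwards add up to an exchange, whose energy is the cyanomethyl member's reaction energy less the ethyl member's. Putting the conductor-like model of toluene in place of the gas phase shifts the ethyl member's reaction energy by +0.8 kcal/mol and the cyanomethyl member's by +1.4 kcal/mol; that takes the difference from +0.5 kcal/mol to +1.1 kcal/mol: a change of 0.6 kcal/mol. The count for this class covers 1,131 pairs built from 621 reactions: this change of medium shifts a reaction energy by 1.4 kcal/mol and the difference within a pair by 0.4 kcal/mol, median sizes; in eight pairs out of ten the difference changes by at most 0.8 kcal/mol; a lower member is named in the gas phase in 879 pairs; in the conductor-like model of toluene that member stays lower in 854, gives way in 1, and the call is too close in 24; the pairs counted for the class include this pair. Given a further pair from this class, take the difference as it stands in the gas phase and use that value in the conductor-like model of toluene: eight pairs out of ten stay within 0.8 kcal/mol; the ranking is kept in 854 of 879 ranked pairs; single reaction energies are shifted at least twice as much, 1.4 kcal/mol against 0.4 kcal/mol in the median; the 0.8 kcal/mol reflects how the differences scatter, not how accurate the continuum model is. Held against that rule, this pair's difference changes by 0.6 kcal/mol, within the rule's 0.8 kcal/mol; in the gas phase no lower member can be named, while in the conductor-like model of toluene the ethyl member lies lower.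

How often such an estimate holds was counted on some computed cases of the class; for further cases it may hold less often.

With the geometries unchanged, a better level, ωB97M-V/def2-TZVP, gives gas-phase reaction energies of -52.9 kcal/mol for the ethyl member and -52.1 kcal/mol for the cyanomethyl member.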